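In `Br[C:2]#[N+:3][O-:6].FC(F)(F)[N:4]=[CH2:1]>>FC(F)(F)[N:4]1[C:2](Br)=[N:3][O:6][CH2:1]1` the bonds to be made are C2-N4 and O6-C1, and no bond is broken. The step drawn here, read from left to right, is a 1,3-dipolar cycloaddition of a nitrile oxide to an imine. The nitrile oxide `[O-:6][N+:3]#[C:2]Br` is a chain of four atoms: a bromine on C2, C2 joined by a triple bond to N3, and N3 joined to O6. N3 carries a formal positive charge and O6 a formal negative charge. The imine `[CH2:1]=[N:4]C(F)(F)F` has a methylene end, C1, joined by a double bond to N4, and N4 bears a trifluoromethyl group. The new bonds join the two ends of the nitrile oxide to the two atoms of the imine: the bromine-bearing carbon C2 bonds to the nitrogen N4, and the oxygen O6 bonds to the methylene carbon C1. C2-N3 drops to a double bond, and N4-C1 drops to a single bond. The product `FC(F)(F)[N:4]1[CH2:1][O:6][N:3]=[C:2]1Br` is a ring of five atoms with no formal charge, running N4, C2, N3, O6, C1. Its C1 has two hydrogens and two ring neighbours, O6 and N4, and its N4 has three single bonds. The geometries are those optimised in the gas phase, and a solvent model enters by single-point energies on them; as its zero a barrier has the separated molecules; the level is B3LYP-D3(BJ)/def2-SVP throughout, and the kind of energy is electronic. This step has a barrier of 5.3 kcal/mol in the gas phase and one of 8.1 kcal/mol in a conductor-like polarizable continuum model of acetonitrile, a shift of +2.8 kcal/mol with the change of medium. Taking the 73 counted steps of the class together, this change of medium moves the barrier by +2.2 kcal/mol in the median; +0.6 kcal/mol to +3.2 kcal/mol covers eight of ten steps; this step is one of the counted; it lies within that span. With a further step of the class in view, add 2.2 kcal/mol to its barrier in the gas phase to estimate the one in the conductor-like model of acetonitrile; the margin that goes with the estimate is 1.6 kcal/mol, the farthest that the span runs from its median; the margin tells how well the one medium's barrier can stand in for the other's, nothing on the continuum model's accuracy; more than half of the median shift is margin here (1.6 kcal/mol of 2.2 kcal/mol): the direction carries to a further step, the size much less so. With this step's own numbers the rule reads 5.3 kcal/mol plus 2.2 kcal/mol, or 7.5 kcal/mol, and the calculation in the conductor-like model of acetonitrile has 8.1 kcal/mol, so that 0.6 kcal/mol lies between the two, inside the margin; without the 2.2 kcal/mol of the rule the gap is 2.8 kcal/mol.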